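How much does the barrier of `C[C@H:6](c1c(F)c(F)c(F)c(F)c1F)[OH:3].C1C[C:5](=[O:2])C1>>C[C:6](c1c(F)c(F)c(F)c(F)c1F)=[O:3].C1C[CH:5]([OH:2])C1` depend on the level of theory?

Start with the bonds that have to be made and broken. H6 moves from C6 to C5, so H6-C6 breaks and H6-C5 forms. H3 moves from O3 to O2, so O3-H3 breaks and H3-O2 forms. C6-O3 rises to a double bond, and C5-O2 drops to a single bond. Look at the carbons too. On the left, C6 carries a methyl group, a benzene ring with five fluorines, and O3. On the right, C6 is a ketone carbon. C5 starts as the carbonyl carbon of a four-membered ring and ends as an alcohol carbon in that same ring.

The step drawn here, read from left to right, is an uncatalysed transfer of two hydrogens from an alcohol to a carbonyl group.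

The saddle point and the minima on both sides were optimised at B3LYP-D3(BJ)/def2-SVP, the geometry's own level. Every other level in this answer is a single point on those geometries. Your question now splits into three. What does each other level do to the barrier? How high is the barrier at each level? And what is the reaction energy at each level?

Unless something else is named, an energy here is an electronic energy at B3LYP-D3(BJ)/def2-SVP in the gas phase and a barrier is counted from the separated molecules.

Begin with the level whose name differs from the geometry's own level in the basis set alone. Set against B3LYP-D3(BJ)/def2-SVP, B3LYP-D3(BJ)/6-31G(d)//B3LYP-D3(BJ)/def2-SVP raises the barrier, counted from the separated molecules, by 3.4 kcal/mol; both barriers are in electronic energy in the gas phase. Now take that basis set and remove the dispersion term from the name. Set against B3LYP-D3(BJ)/def2-SVP, B3LYP/6-31G(d)//B3LYP-D3(BJ)/def2-SVP raises the barrier, counted from the separated molecules, by 10.5 kcal/mol; both barriers are in electronic energy in the gas phase. Two other functionals come next, and they share one basis set. Set against B3LYP-D3(BJ)/def2-SVP, M06-2X/6-311+G(d,p)//B3LYP-D3(BJ)/def2-SVP raises the barrier, counted from the separated molecules, by 9.2 kcal/mol; both barriers are in electronic energy in the gas phase. Set against B3LYP-D3(BJ)/def2-SVP, ωB97X-D/6-311+G(d,p)//B3LYP-D3(BJ)/def2-SVP raises the barrier, counted from the separated molecules, by 9.3 kcal/mol; both barriers are in electronic energy in the gas phase.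

Now for the barriers themselves, in the same order. The starting point is a barrier that comes to 21.5 kcal/mol in electronic energy above the separated molecules at B3LYP-D3(BJ)/def2-SVP in the gas phase. Next stands a barrier that comes to 24.9 kcal/mol in electronic energy above the separated molecules at B3LYP-D3(BJ)/6-31G(d)//B3LYP-D3(BJ)/def2-SVP in the gas phase. The third level gives a barrier that comes to 32.0 kcal/mol in electronic energy above the separated molecules at B3LYP/6-31G(d)//B3LYP-D3(BJ)/def2-SVP in the gas phase. Then comes a barrier that comes to 30.7 kcal/mol in electronic energy above the separated molecules at M06-2X/6-311+G(d,p)//B3LYP-D3(BJ)/def2-SVP in the gas phase. The series closes with a barrier that comes to 30.8 kcal/mol in electronic energy above the separated molecules at ωB97X-D/6-311+G(d,p)//B3LYP-D3(BJ)/def2-SVP in the gas phase.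

That leaves the third question, on the two ends of the step. The geometry's own level assigns a reaction energy of 4.4 kcal/mol in electronic energy between the separate, relaxed molecules of the two sides at B3LYP-D3(BJ)/def2-SVP in the gas phase. The next level in the order gives a reaction energy of 4.5 kcal/mol in electronic energy between the separate, relaxed molecules of the two sides at B3LYP-D3(BJ)/6-31G(d)//B3LYP-D3(BJ)/def2-SVP in the gas phase. After it stands a reaction energy of 4.2 kcal/mol in electronic energy between the separate, relaxed molecules of the two sides at B3LYP/6-31G(d)//B3LYP-D3(BJ)/def2-SVP in the gas phase. Then comes a reaction energy of 4.9 kcal/mol in electronic energy between the separate, relaxed molecules of the two sides at M06-2X/6-311+G(d,p)//B3LYP-D3(BJ)/def2-SVP in the gas phase. The series closes with a reaction energy of 5.7 kcal/mol in electronic energy between the separate, relaxed molecules of the two sides at ωB97X-D/6-311+G(d,p)//B3LYP-D3(BJ)/def2-SVP in the gas phase.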